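The bonds to watch in `N#C[C:6]1(C#N)[CH2:4][N:9]1c1ccc(-c2cccc(Cl)c2)cc1>>N#C[C-:6](C#N)[N+:9](c1ccc(-c2cccc(Cl)c2)cc1)=[CH2:4]` are C6-C4, which breaks, and N9-C4, which gains double-bond character. Nothing new is drawn between atoms that were apart. On the left sits a three-membered ring of C4, C6 and N9. C4 is a plain methylene carbon, C6 carries two cyano groups, and N9 carries a biphenyl group with a chlorine on its outer ring. On the right the ring is gone: C6 still hangs on N9, with a formal negative charge on C6 and a formal positive charge on N9, and the methylene end is tied to N9 alone.

The step drawn here, read from left to right, is a ring opening of an aziridine to an azomethine ylide.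

A chemist planning around this ring opening wants one number: how much energy does it take to pull C6 and C4 apart? And what does that number look like when a paper quotes it at another level? The saddle point and the minima on both sides were optimised at B3LYP-D3(BJ)/def2-SVP, and every other level here is a single point on those geometries. As for the counting, barriers are counted from the reactant at its lowest located minimum; unless something else is named they are given in electronic energy, in the gas phase, at B3LYP-D3(BJ)/def2-SVP.

First the basis set changes while the functional stays. In electronic energy in the gas phase, the change from B3LYP-D3(BJ)/def2-SVP to B3LYP-D3(BJ)/6-31G(d)//B3LYP-D3(BJ)/def2-SVP raises the barrier, counted from the reactant at its lowest located minimum, by 1.6 kcal/mol. Now the functional changes while the basis set stays. In electronic energy in the gas phase, the change from B3LYP-D3(BJ)/def2-SVP to PBE0-D3(BJ)/def2-SVP//B3LYP-D3(BJ)/def2-SVP raises the barrier, counted from the reactant at its lowest located minimum, by 3.6 kcal/mol. Last, the functional and the basis set both differ from those of the geometry's own level. In electronic energy in the gas phase, the change from B3LYP-D3(BJ)/def2-SVP to PBE0-D3(BJ)/def2-TZVP//B3LYP-D3(BJ)/def2-SVP raises the barrier, counted from the reactant at its lowest located minimum, by 4.4 kcal/mol.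

With the shifts in hand, what are the barriers themselves? With the saddle point and the minima on both sides kept as optimised at B3LYP-D3(BJ)/def2-SVP, the barrier in electronic energy above the reactant at its lowest located minimum in the gas phase comes to 24.5 kcal/mol at B3LYP-D3(BJ)/def2-SVP, 26.1 kcal/mol at B3LYP-D3(BJ)/6-31G(d), 28.1 kcal/mol at PBE0-D3(BJ)/def2-SVP and 28.9 kcal/mol at PBE0-D3(BJ)/def2-TZVP.

That leaves the other end of the step. How does the open form, with its two formal charges, stand against the closed ring? The calculation has a -1.4 kcal/mol reaction energy in electronic energy between the separate, relaxed molecules of the two sides at B3LYP-D3(BJ)/def2-SVP in the gas phase. Next comes a 0.0 kcal/mol reaction energy in electronic energy between the separate, relaxed molecules of the two sides at B3LYP-D3(BJ)/6-31G(d)//B3LYP-D3(BJ)/def2-SVP in the gas phase, and after it a 3.5 kcal/mol reaction energy in electronic energy between the separate, relaxed molecules of the two sides at PBE0-D3(BJ)/def2-SVP//B3LYP-D3(BJ)/def2-SVP in the gas phase. The last of the four is a 3.0 kcal/mol reaction energy in electronic energy between the separate, relaxed molecules of the two sides at PBE0-D3(BJ)/def2-TZVP//B3LYP-D3(BJ)/def2-SVP in the gas phase.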